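Note to self, read the substituents off the drawing before anything else: `CO[C:9]1=[CH:4][CH:7]=[CH:3][C@@H:2]1[SiH3:5]>>CO[C@@:9]1([SiH3:5])[CH:4]=[CH:7][CH:3]=[CH:2]1`. On the left the five-membered carbon ring carries two groups, on neighbouring ring atoms: a methoxy group on C9 and a silyl group, Si5 with its three hydrogens, on C2. Going round the reactant ring from C2, the atoms run C2, C3, C7, C4, C9 and back to C2. C2 also holds one hydrogen, which gives it four neighbours: Si5, that hydrogen, C3 and C9. C9 has three neighbours: the methoxy oxygen, C2 and C4. C4, C7 and C3 each carry one hydrogen. On the right the methoxy group and the silyl group share one ring atom, C9, and C2 keeps its hydrogen.

The step drawn here, read from left to right, is a [1,5]-sigmatropic shift of a silyl group around a cyclopentadiene ring.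

Now the bookkeeping, bond by bond. Si5-C2 breaks. Si5-C9 forms. The silyl group therefore moves to the ring neighbour that holds the methoxy group, and the methoxy group stays on C9 on both sides. C2 ends up with three neighbours: its hydrogen, C3 and C9. C9 ends up with four: the methoxy oxygen, Si5, C2 and C4.

The ring's two double bonds change places as well. In the reactant they lie between C9 and C4 and between C7 and C3. In the product they lie between C4 and C7 and between C3 and C2. So C2-C3 rises to a double bond, and C4-C7 rises to a double bond. C9-C4 drops to a single bond, and C7-C3 drops to a single bond. That makes six bonds that change on the drawing: two to silicon and four inside the ring. C2 and C9 are joined by a single bond on both sides, and the ring has five members on both sides. Both sides hold the same atoms, and both are neutral.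

At B3LYP-D3(BJ)/def2-SVP in the gas phase: electronic energies, counted from the minimum at the reactant end of the path; a bond's progress is the share made of its change in Wiberg bond order between the path's two ends.

The barrier comes to 20.9 kcal/mol, the reaction energy to +14.8 kcal/mol.

At the saddle point Si5-C9 measures 2.13 Å (bond order 0.46) and Si5-C2 measures 2.24 Å (bond order 0.36).

On the mean the two forming and breaking bonds have come 60% of their way at the saddle point; the 152 steps of its class computed alike show a median of 51%, eight of ten between 49% and 54%: this step lies over the upper end of that span.

Up to a reaction energy of +1.4 kcal/mol, their median, these steps make up the half with the lower reaction energies, with saddle points at a median of 50%; the other half at 52%: in this class the bonds have come less far at the saddle points of the steps with the lower reaction energies; this step is of the half with the higher reaction energies.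

Over 87 classes computed alike the classes' saddle points lie at a median of 27% in the most downhill third of the classes, by their median reaction energies (-107.9 kcal/mol to -31.5 kcal/mol), of 39% in the middle third and of 51% in the third at the uphill end (-9.5 kcal/mol to +39.7 kcal/mol); this step's class, at +1.4 kcal/mol, stands in the last third; for related steps textbooks know this direction, the more downhill the earlier the saddle point, as the Hammond postulate.

Eight of ten or more of the steps of this step's class keep within 3 points of its median; allow for as much on a next step of the class; less far the lower that next step's reaction energy.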